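Question: how does `CC(CN)CC=O` fragment into `C=CC` and `NCC=O`, in what sequence do the bonds change, and how high is the barrier?

Start with the groups around the reacting atoms, labelled as in `C[CH:3]([CH2:1][CH:7]=O)[CH2:8]N>>C[CH:3]=[CH2:1].N[CH2:8][CH:7]=O`. C3 is a tertiary carbon that carries a methyl group, the methylene C1 and the methylene C8. The amino group sits on C8. C1 is bonded to C7, and C7 is the carbon of the aldehyde group. Four carbon atoms take part, and at the transition state they form a ring of four atoms. The bond C8-C7 forms. The bond C3-C8 breaks, and the bond C1-C7 breaks. The bond C3-C1 rises to a double bond, which gives the alkene, while C8 and C7 leave joined in the amino aldehyde.

What would one expect from these structures alone? The forecaster reasoned that a saturated carbon shifting through a four-membered array is unfavourable for a closed-shell path. It reasoned further that no hydrogen is transferred to ease the geometry, so the barrier should be large. On the sequence, the forecaster argued that the lone pair of the amino nitrogen could support C8 as C3-C8 stretches, so that this cleavage should be the cheaper and earlier motion. The forecaster thought that cutting C1-C7 at the outset would leave C7 poorly stabilised next to the carbonyl oxygen, so that this bond should wait until C8 engages C7. With the alkene expected to be unfinished at the saddle point, the forecaster judged the transition state to be central. The forecaster pictured the rupture of C1-C7 as a distinct phase behind the saddle point, so the path should run in two stages.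

Now the path itself, from the reactant end. Two conventions are needed: barriers are counted from the minimum at the reactant end of the path; unless something else is named they are given in electronic energy, in the gas phase, at B3LYP-D3(BJ)/def2-SVP; and by bond order is meant the Wiberg bond order in the IAO basis.

The place to look on the way up is the aminomethyl carbon C8 between its old partner C3 and its new partner C7: at 25% of the stretch of the path in which the bonds change the electronic energy at B3LYP-D3(BJ)/def2-SVP in the gas phase is 63.2 kcal/mol above the minimum at the reactant end of the path, with C8-C7 at 2.19 Å (bond order 0.16), C3-C8 at 2.12 Å (0.69), C1-C7 at 1.51 Å (0.95).

Where does the top of the path lie? In the calculation, the transition state comes at 51% of the stretch of the path in which the bonds change. The climb to it comes out as a barrier of 86.2 kcal/mol in electronic energy above the minimum at the reactant end of the path at B3LYP-D3(BJ)/def2-SVP in the gas phase. A single-point energy on the same geometry yields a barrier of 88.6 kcal/mol in electronic energy above the minimum at the reactant end of the path at ωB97M-V/def2-TZVP//B3LYP-D3(BJ)/def2-SVP in the gas phase. On the height: the blind forecast of 55.0 kcal/mol for the barrier in electronic energy above the minimum at the reactant end of the path at B3LYP-D3(BJ)/def2-SVP in the gas phase lies 31.2 kcal/mol under the calculated value. As to the location of the saddle point, the blind forecast that the transition state would be central holds: judged by how far the bond changes have come, the transition state is central.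

How do the bonds stand relative to each other at the top? The computed bond orders say that C3-C8 is further along than C1-C7 at the transition state, and at the transition state, C1-C7 is less advanced than C8-C7.

Beyond the top, the bond to watch is the one between C1 and the aldehyde carbon C7: at 74% of the stretch of the path in which the bonds change the electronic energy at B3LYP-D3(BJ)/def2-SVP in the gas phase is 64.9 kcal/mol above the minimum at the reactant end of the path, with C8-C7 at 1.63 Å (bond order 0.91), C3-C8 at 2.44 Å (0.02), C1-C7 at 1.89 Å (0.38).

The sequence can also be stated bond by bond. C3-C8 reaches half of its change at 39% of the stretch of the path in which the bonds change. C8-C7 reaches half of its change at 47% of that stretch. C1-C7 reaches half of its change at 65% of that stretch. Turning to the sequence of the two cleavages: the blind forecast that C3-C8 would change before C1-C7 along the path holds: along the path C1-C7 lags behind C3-C8. The forecast that the path would run in two stages does not hold: the path runs in one stage.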